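Which groups sit on and beside the reacting atoms of `CO[C:3]1=[CH:5][CH:6]=[C:9](C)[CH2:8][S:4](=O)(=O)[CH2:2]1>>CO[C:3](/[CH:5]=[CH:6]\[C:9](C)=[CH2:8])=[CH2:2].O=[S:4]=O`?

As drawn, from left to right, this step is a cheletropic loss of sulfur dioxide from a 2,7-dihydrothiepine 1,1-dioxide to a hexa-1,3,5-triene whose middle double bond is cis along the chain.

The reactant is a seven-membered ring of six carbons and one sulfur. The sulfur, S4, carries two doubly bonded oxygens and two ring methylene carbons, C2 and C8. C3, the neighbour of C2, bears a methoxy group; C9, the neighbour of C8, bears a methyl group. C5 and C6, which link C3 to C9, carry one hydrogen each.

Which bonds are gone on the product side? C8-S4 breaks and C2-S4 breaks, in the same step. S4 leaves with its two oxygens as a separate three-atom molecule, and the ring is open.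

What is new among the carbons? No two atoms that were apart become bonded. C3-C2 rises to a double bond, C8-C9 rises to a double bond, and C6-C5 rises to a double bond. C5-C3 drops to a single bond, and C9-C6 drops to a single bond. The organic product is an open chain of six carbons with methylene ends at C2 and C8, and three double bonds alternate along it with two single bonds.

Electronic energies in the gas phase are used throughout; a reaction energy is the difference between the separate, relaxed molecules of the two sides; one set of geometries, optimised at B3LYP-D3(BJ)/def2-SVP, serves both levels.

The reaction energy of this step is 11.9 kcal/mol at B3LYP/def2-SVP, 20.7 kcal/mol at B3LYP-D3(BJ)/def2-SVP; the shift is +8.8 kcal/mol.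

Within the class, over 137 counted steps, the same change of level shifts the reaction energy by +8.9 kcal/mol in the median, by +8.4 kcal/mol to +9.9 kcal/mol in eight of ten; this step, one of those counted, lies inside that span.

Given a further step of the class, the class's rule gives that step's reaction energy at B3LYP-D3(BJ)/def2-SVP as the one at B3LYP/def2-SVP plus 8.9 kcal/mol, usually to within 1.0 kcal/mol, that span's farthest reach from its median; it is the shift's spread that the margin measures: how near either level comes to the true value is another matter.

Applied to this step, the rule turns 11.9 kcal/mol into 20.8 kcal/mol (plus 8.9 kcal/mol), against 20.7 kcal/mol at B3LYP-D3(BJ)/def2-SVP, a gap of 0.1 kcal/mol, inside the margin.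

How often such an estimate holds was counted on some computed cases of the class; for further cases it may hold less often.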